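`[H]/N=C(/C[N:7](N)[CH2:5][CH3:3])[C:2]#[N:4]`

I start with the bonds. N7-C2 forms and N4-H3 forms. C3-H3 breaks and C5-N7 breaks. That makes two bonds made and two bonds lost, and I hold on to that count.

Now I look at the molecule, `[H]/N=C(/C[N:7](N)[CH2:5][CH3:3])[C:2]#[N:4]`. N7 is an amine nitrogen. It carries an amino group, an ethyl group and a methylene link to the imine carbon. The imine carbon also bears the cyano group, which is C2 and N4. The ethyl group is C5, bound to N7, and then C3, which holds H3.

What happens to the ethyl group? H3 leaves C3 and ends on N4. C5 lets go of N7. C5 and C3 remain joined, and C5-C3 rises to a double bond. That fragment departs as `C=C`.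

What happens to the rest? N7 takes C2 as its new partner. The triple bond C2-N4 drops to a double bond, with the former H3 now on N4. N7, the methylene carbon, the imine carbon and C2 are then joined in a circle, so the product `[H]/N=C1/CN(N)/C1=N\[H]` has a ring of four atoms with two imine groups on neighbouring carbons.

I walk round the reacting atoms at the saddle point: N7, C2, N4, H3, C3, C5, and back to N7. They form a ring of six atoms.

Now the open questions. How high is the barrier for this exchange of bonds? How does the number differ once other levels are applied to the same optimised structures? What does the dispersion term contribute?

I need a convention for the energies, and I fix it now: unless something else is named, an energy here is an electronic energy at B3LYP-D3(BJ)/def2-SVP in the gas phase, and a barrier is counted from the minimum at the reactant end of the path.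

The barriers come next, and in the calculation, with the saddle point and the minima on both sides kept as optimised at B3LYP-D3(BJ)/def2-SVP, the barrier in electronic energy above the minimum at the reactant end of the path in the gas phase comes to 75.1 kcal/mol at B3LYP-D3(BJ)/def2-SVP, 77.6 kcal/mol at B3LYP/def2-SVP, 81.0 kcal/mol at M06-2X/def2-TZVP and 80.3 kcal/mol at ωB97M-V/def2-TZVP.

The reaction energies get their own look. At the geometry's own level I find a reaction energy in electronic energy between the minima at the two ends of the path at B3LYP-D3(BJ)/def2-SVP in the gas phase that comes to 25.9 kcal/mol. The single points then give a reaction energy in electronic energy between the minima at the two ends of the path at B3LYP/def2-SVP//B3LYP-D3(BJ)/def2-SVP in the gas phase that comes to 25.5 kcal/mol. Next I note a reaction energy in electronic energy between the minima at the two ends of the path at M06-2X/def2-TZVP//B3LYP-D3(BJ)/def2-SVP in the gas phase that comes to 29.2 kcal/mol. The fourth entry is a reaction energy in electronic energy between the minima at the two ends of the path at ωB97M-V/def2-TZVP//B3LYP-D3(BJ)/def2-SVP in the gas phase that comes to 27.8 kcal/mol.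

Now the shifts, in the same order of levels. For the dispersion term, at B3LYP-D3(BJ)/def2-SVP, in electronic energy, the D3(BJ) dispersion term lowers the barrier, counted from the minimum at the reactant end of the path, by 2.5 kcal/mol. Then, in electronic energy in the gas phase, the change from B3LYP-D3(BJ)/def2-SVP to M06-2X/def2-TZVP//B3LYP-D3(BJ)/def2-SVP raises the barrier, counted from the minimum at the reactant end of the path, by 5.9 kcal/mol. Finally, in electronic energy in the gas phase, the change from B3LYP-D3(BJ)/def2-SVP to ωB97M-V/def2-TZVP//B3LYP-D3(BJ)/def2-SVP raises the barrier, counted from the minimum at the reactant end of the path, by 5.1 kcal/mol.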